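`C/C(=C\C(=O)Nc1ccc2c(c1)c(C)n[c:9]([N:6]1[CH2:3][CH2:7][CH:1]([OH:8])[CH2:5][CH2:4]1)[n:2]2)c1ccc(Cl)cc1`

A chlorophenyl ring, a quinazoline and a piperidine make up this molecule. An alkene and an amide link the chlorophenyl ring to the benzene half of the quinazoline, and the piperidine nitrogen N6 is bonded to C9, the quinazoline carbon beside N2. The structure is `C/C(=C\C(=O)Nc1ccc2c(c1)c(C)n[c:9]([N:6]1[CH2:3][CH2:7][CH:1]([OH:8])[CH2:5][CH2:4]1)[n:2]2)c1ccc(Cl)cc1`. The motion is a piperidine ring moving out of its chair. The moving atoms are C4-C5-C1-C7-C3-N6, and the quinazoline, amide and chlorophenyl ring lie outside that set. Behind the energies and structures stands the neural network potential OrbMol v2. O8 on C1 is equatorial in the starting chair.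

The forecaster started from a plain saturated ring of this kind, where the cost of leaving the chair comes mainly from eclipsing torsions along the carbon-carbon bonds. Attached to the electron-poor quinazoline at C9, N6 was judged to share its lone pair with that ring in an amidine-like way and to sit almost planar, which softened the torsions around it and removed some hydrogen-hydrogen eclipsing on the N6-C3 and N6-C4 bonds. A ring flattened in this way already seemed partly on its way out of the chair, and the forecaster therefore lowered both the barrier and the end point a little. The methylene groups C3 and C4 were seen pressing against the heteroaryl edge at N2 and its partner nitrogen, a strain that twisting could ease slightly as long as the conjugation survived. O8 was expected to leave its comfortable position for a pseudo-equatorial or isoclinal one in the twist-boat, at a small gauche cost. A hydrogen bond from the hydroxyl across the ring to N6 was thought unlikely to help much, given the shared lone pair, though a small gas-phase gain stayed possible. The distant amide, chlorophenyl group and quinazoline were treated as spectators.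

The two minima are a chair and a twist-boat. The other chair lies beyond this step and was left out. At the transition state the ring's puckering amplitude comes to 0.60 Å; it is 0.56 Å in the chair and 0.75 Å in the twist-boat. The potential imitates ωB97M-V/def2-TZVPD. The angle sum at N6 moves from about 355° through 360° in the transition state to about 360°. At the saddle point the tilt about C9-N6, counted from flat, comes to about 0°. Barriers start from the starting form, as gas-phase electronic energy. The path begins with a climb of 6.9 kcal/mol to the saddle point. The barrier rests on a single starting conformer. The guess of 9.5 kcal/mol for the barrier came out 2.6 kcal/mol too high. Counted from the start, the final form is 4.4 kcal/mol higher. The profile also holds a barrier of 2.5 kcal/mol for the way back. For end minus start the guess was 4.5 kcal/mol, 0.1 kcal/mol too high.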